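Student: How far does the barrier of this ring closure differ from one level of theory to another?

Tutor: Start with the drawing and keep the labels in view: `CC(C)C/[C:1]([CH:6]=[CH2:7])=[CH:2]/[CH:8]=[C:5]=O>>CC(C)C[C:1]1=[CH:6][CH2:7][C:5](=O)[CH:8]=[CH:2]1`. On the left, C1 carries an isobutyl group and a vinyl group made of C6 and C7. C7 is a methylene end with two hydrogens. C1 is double-bonded to C2, and C2 is bonded to C8. C8 is double-bonded to C5, and C5 is double-bonded to the oxygen, so this end of the chain is a ketene. C2, C6 and C8 each bear one hydrogen. The isobutyl group therefore sits in the middle of the chain, on C1, and neither chain end carries it.

Now read across to the right. C5-C7 is the new bond. C8-C2 rises to a double bond, and C1-C6 rises to a double bond. C5-C8 drops to a single bond, as do C2-C1 and C6-C7. The product has a six-membered ring with a carbonyl group on it, and the isobutyl group is still attached to C1.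

The step drawn here, read from left to right, is a six-electron ring closure of a dienylketene to a cyclohexa-2,4-dienone.

Between the two sides lies a saddle point. That saddle point and the minima on both sides were optimised at B3LYP-D3(BJ)/def2-SVP. Each of the three remaining levels is a single-point energy on those structures. Two questions are open. What does going to each of these levels do to the barrier? And what is the barrier at each of them?

Energies are given in electronic energy at B3LYP-D3(BJ)/def2-SVP in the gas phase, unless something else is named, and a barrier is counted from the reactant at its lowest located minimum.

Begin with the one level whose name carries another basis set. In electronic energy in the gas phase, the change from B3LYP-D3(BJ)/def2-SVP to M06-2X/6-311+G(d,p)//B3LYP-D3(BJ)/def2-SVP raises the barrier, counted from the reactant at its lowest located minimum, by 3.1 kcal/mol.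

Next stands the first of the two levels whose basis set is that of the geometry. In electronic energy in the gas phase, the change from B3LYP-D3(BJ)/def2-SVP to PBE0-D3(BJ)/def2-SVP//B3LYP-D3(BJ)/def2-SVP moves the barrier, counted from the reactant at its lowest located minimum, by 0.9 kcal/mol, which counts as about the same.

Then comes the second of them. In electronic energy in the gas phase, the change from B3LYP-D3(BJ)/def2-SVP to ωB97X-D/def2-SVP//B3LYP-D3(BJ)/def2-SVP raises the barrier, counted from the reactant at its lowest located minimum, by 2.0 kcal/mol.

Now for the barriers themselves, starting from the level of the geometry. The step has an 11.0 kcal/mol barrier in electronic energy above the reactant at its lowest located minimum at B3LYP-D3(BJ)/def2-SVP in the gas phase. Going on in the same order, the calculation has a 14.1 kcal/mol barrier in electronic energy above the reactant at its lowest located minimum at M06-2X/6-311+G(d,p)//B3LYP-D3(BJ)/def2-SVP in the gas phase. Then comes a 10.1 kcal/mol barrier in electronic energy above the reactant at its lowest located minimum at PBE0-D3(BJ)/def2-SVP//B3LYP-D3(BJ)/def2-SVP in the gas phase. Last comes a 13.1 kcal/mol barrier in electronic energy above the reactant at its lowest located minimum at ωB97X-D/def2-SVP//B3LYP-D3(BJ)/def2-SVP in the gas phase.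

What remains is the step as a whole: how do the open chain and the ring compare at these levels? The ring closure has a reaction energy in electronic energy between the separate, relaxed molecules of the two sides at B3LYP-D3(BJ)/def2-SVP in the gas phase that comes to -26.2 kcal/mol. In the same order of levels, there is a reaction energy in electronic energy between the separate, relaxed molecules of the two sides at M06-2X/6-311+G(d,p)//B3LYP-D3(BJ)/def2-SVP in the gas phase that comes to -26.0 kcal/mol. Next stands a reaction energy in electronic energy between the separate, relaxed molecules of the two sides at PBE0-D3(BJ)/def2-SVP//B3LYP-D3(BJ)/def2-SVP in the gas phase that comes to -30.4 kcal/mol. Last comes a reaction energy in electronic energy between the separate, relaxed molecules of the two sides at ωB97X-D/def2-SVP//B3LYP-D3(BJ)/def2-SVP in the gas phase that comes to -29.9 kcal/mol.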